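I start from the drawing, `Fc1ccc([C:1]#[N+:7][CH2-:2])cc1.C[C@H](F)[CH:4]=[O:6]>>C[C@H](F)[C@H:4]1[C:1](c2ccc(F)cc2)=[N:7][CH2:2][O:6]1`, and the bonds I have to make are C1-C4 and C2-O6. No bond breaks as drawn. C4-O6 drops to a single bond, and C1-N7 drops from a triple to a double bond. The product holds a five-membered ring.

The step drawn here, read from left to right, is a 1,3-dipolar cycloaddition of a nitrile ylide to a carbonyl group.

I name the two molecules now: partner A is `[CH2-:2][N+:7]#[C:1]c1ccc(F)cc1`, which bears C1, C2 and N7, and partner B is `C[C@H](F)[CH:4]=[O:6]`, which bears C4 and O6.

Next, the groups on the reacting atoms. C1 carries a fluorophenyl group. C2 is a methylene end with a formal negative charge, and N7 bears the formal positive charge. C4 is an aldehyde carbon, with one hydrogen and a neighbouring carbon that holds fluorine and a methyl group. That neighbour is a stereocentre.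

I write down what is open. Which partner gives electrons? Which of the two new bonds has come further at the saddle point? Where does that point lie on the path? How high is it, and where does the step end?

Electrons come next. I compare the two pairings of frontier orbitals: the gap from the HOMO of partner A to the LUMO of partner B at B3LYP-D3(BJ)/def2-SVP, 4.2 eV, is smaller than the gap from the HOMO of partner B to the LUMO of partner A at B3LYP-D3(BJ)/def2-SVP, 5.8 eV. I turn to charge and fix the terms: bond orders are Wiberg bond orders in the IAO basis and charges are IAO charges, at B3LYP-D3(BJ)/def2-SVP. Partner A has given up 0.29 e of charge at the transition state, and partner B has taken up 0.29 e of charge at the transition state.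

Now the geometry of the two new contacts. The optimised structure has C1-C4 at 2.12 Å and C2-O6 at 2.45 Å at the transition state. I hold these against the finished ring, with C1-C4 measuring 1.53 Å at the product end of the path and C2-O6 measuring 1.43 Å.

Which new bond has come further? At the transition state, C1-C4 is further along than C2-O6, because the bond order of C1-C4 at the transition state, 0.38, is larger than that of C2-O6, 0.16. As a share of the whole change, C1-C4 stands at 32% of its change in bond order at the transition state, and C2-O6 stands at 14% of its change in bond order. The calculation also has a synchronicity of 0.60 at the transition state.

What about the bonds inside the partners? I find a C4-O6 bond order of 1.60 at the transition state and a C2-N7 bond order of 1.61.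

Where on the path am I? The two forming bonds have made 23% of their change in bond order on average, and the saddle point is early.

Now the height. Here the level is ωB97M-V/def2-TZVP//B3LYP-D3(BJ)/def2-SVP in the gas phase, energies are told in electronic energy with zero-point energy and a barrier is measured from the separated molecules, save where something else is named. The step has a -2.3 kcal/mol barrier in electronic energy with zero-point energy above the separated molecules at ωB97M-V/def2-TZVP//B3LYP-D3(BJ)/def2-SVP in the gas phase.

Counted the other way, I get a 2.9 kcal/mol barrier in electronic energy with zero-point energy above the complex of the two partners at ωB97M-V/def2-TZVP//B3LYP-D3(BJ)/def2-SVP in the gas phase.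

The separated molecules first bind to a complex that lies 5.2 kcal/mol below them; the saddle point lies above that complex and below the separated molecules: hence the minus sign.

Last question: where does the step end? It ends with a reaction energy that comes to -58.1 kcal/mol in electronic energy with zero-point energy between the separate, relaxed molecules of the two sides at ωB97M-V/def2-TZVP//B3LYP-D3(BJ)/def2-SVP in the gas phase.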